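`C[S@:8]([CH2:1][C:2](C=O)=[CH2:6])=[O:9]>>C[S:8][O:9][CH2:6][C:2](C=O)=[CH2:1]`

`CCC[C:2](=[CH2:6])[CH2:1][S@@:8](C)=[O:9]>>CCC[C:2]([CH2:6][O:9][S:8]C)=[CH2:1]`

Read from left to right, both reactions drawn here are of one class: each is a [2,3]-sigmatropic rearrangement of an allylic sulfoxide or selenoxide (the Mislow-Evans type).

The formyl member and the propyl member share one reacting core. In each, the sulfur S8 carries the oxygen O9 and a methyl group, and it is attached to the methylene carbon C1. C1 is bonded to C2, and C2 is doubly bonded to the terminal methylene carbon C6. In both reactions C6-O9 forms and C1-S8 breaks, and the reacting atoms form a ring of five atoms at the transition state. C2-C1 rises to a double bond, while C6-C2 and S8-O9 each drop to a single bond. The one group that is changed stands on C2: a formyl group in the formyl member, a propyl group in the propyl member. C2 forms and breaks no bond as drawn, and its neighbours C1 and C6 are the carbons at which the bonds to sulfur and oxygen break and form. In each product, O9 links C6 to S8, which keeps its methyl group, and C1 is the terminal methylene carbon of the new double bond.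

The kind of energy and the level stay the same throughout: electronic energy, at B3LYP-D3(BJ)/def2-SVP; both members' barriers are counted from the reactant at its lowest located minimum; at 1.0 kcal/mol or less a gap counts as too close to call; the energies in both media rest on the geometries optimised in the gas phase.

In the gas phase the barrier is 13.2 kcal/mol for the formyl member and 13.9 kcal/mol for the propyl member: the two lie 0.7 kcal/mol apart, too close to call.

For the formyl member the barrier in a conductor-like polarizable continuum model of acetonitrile is 15.0 kcal/mol, for the propyl member it is 16.9 kcal/mol; the gap is 1.9 kcal/mol, and the lower barrier is the formyl member's.

The formyl member's barrier moves by +1.8 kcal/mol from the gas phase to the conductor-like model of acetonitrile, the propyl member's by +3.0 kcal/mol: the gap (the propyl member's barrier less the formyl member's) goes from +0.7 kcal/mol to +1.9 kcal/mol and so moves by 1.2 kcal/mol.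

Over 156 counted pairs, made of 125 reactions of this class, 2.8 kcal/mol is the median size of a barrier's move and 0.5 kcal/mol that of a gap's; eight of ten gaps move by 1.2 kcal/mol or less; among the 86 pairs with a called gap in the gas phase the order is the same in the conductor-like model of acetonitrile for 73, the other way round for none and too close to call for 13; this pair is among those counted.

If a further pair of this class is in question, what the gap is in the gas phase serves as the estimate in the conductor-like model of acetonitrile, and eight of ten stay within 1.2 kcal/mol of that; a barrier by itself moves by 2.8 kcal/mol in the median, at least twice as far as a gap (0.5 kcal/mol); these numbers leave aside how near the continuum model comes to the truth.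

With 1.2 kcal/mol, the move of this pair's gap lies within the allowance of 1.2 kcal/mol; and an order that cannot be called in the gas phase is called in the conductor-like model of acetonitrile: the lower barrier is the formyl member's.

How often such an estimate holds was counted on some computed cases of the class; for further cases it may hold less often.

The def2-SVP basis is too small for the bonds of oxidised sulfur. Outside that comparison, on the same geometries, the more reliable ωB97M-V/def2-TZVP gives gas-phase barriers of 24.2 kcal/mol for the formyl member and 28.4 kcal/mol for the propyl member. By those values the formyl member has the lower barrier.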